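For the step `Fc1ccccc1/[N:4]=[CH:8]/[O:3][c:5]1ccccc1>>Fc1ccccc1[N:4]([CH:8]=[O:3])[c:5]1ccccc1`, what number does "the barrier" stand for, given that one saddle point can be quoted in several kinds of energy and from different starting points?

N4 carries a phenyl ring with fluorine beside the point of attachment, and it has a double bond to C8. C8 bears one hydrogen and O3, and O3 is joined to C5, a ring carbon of an unsubstituted phenyl group. In the product, C5 stands on N4, which then holds both rings and C8, and O3 is bound to C8 alone. So C5-N4 forms and C5-O3 breaks. O3-C8 rises to a double bond, and C8-N4 drops to a single bond. As drawn, from left to right, this step is a Chapman rearrangement.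

How high is the saddle point between these two structures? What happens to that height as each thermal term joins the bare electronic energy? From which minimum does the count start?

Energies are given in electronic energy at ωB97M-V/def2-TZVP//B3LYP-D3(BJ)/def2-SVP in the gas phase, unless something else is named, and a barrier is counted from the reactant at its lowest located minimum. For the passage of C5 from O3 to N4, the calculation finds a barrier in electronic energy above the reactant at its lowest located minimum at ωB97M-V/def2-TZVP//B3LYP-D3(BJ)/def2-SVP in the gas phase that comes to 44.5 kcal/mol.

Zero-point energy is the next term to enter. With it, the saddle point stands at a barrier in electronic energy with zero-point energy above the reactant at its lowest located minimum at ωB97M-V/def2-TZVP//B3LYP-D3(BJ)/def2-SVP in the gas phase that comes to 42.9 kcal/mol. As a shift, going from electronic energy to electronic energy with zero-point energy at B3LYP-D3(BJ)/def2-SVP in the gas phase lowers the barrier, counted from the reactant at its lowest located minimum, by 1.6 kcal/mol.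

Enthalpy comes next, and for it the saddle point stands at a barrier in enthalpy above the reactant at its lowest located minimum at ωB97M-V/def2-TZVP//B3LYP-D3(BJ)/def2-SVP in the gas phase that comes to 42.7 kcal/mol. As a shift, going from electronic energy to enthalpy at B3LYP-D3(BJ)/def2-SVP in the gas phase lowers the barrier, counted from the reactant at its lowest located minimum, by 1.8 kcal/mol.

Free energy is the next kind, at the outset with every vibration treated as harmonic, and here the calculation arrives at a barrier in free energy (harmonic, 1 atm) above the reactant at its lowest located minimum at ωB97M-V/def2-TZVP//B3LYP-D3(BJ)/def2-SVP in the gas phase that comes to 44.0 kcal/mol. Going from electronic energy to free energy (harmonic, 1 atm) at B3LYP-D3(BJ)/def2-SVP in the gas phase moves the barrier, counted from the reactant at its lowest located minimum, by 0.5 kcal/mol, which counts as about the same.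

The treatment of low modes after Grimme gives each vibration an entropy between that of a harmonic oscillator and that of a free rotor, the closer to the rotor the softer the vibration, and keeps zero-point energy and enthalpy harmonic. With that treatment the saddle point stands at a barrier in free energy (low modes after Grimme, 1 atm) above the reactant at its lowest located minimum at ωB97M-V/def2-TZVP//B3LYP-D3(BJ)/def2-SVP in the gas phase that comes to 43.5 kcal/mol. Going from electronic energy to free energy (low modes after Grimme, 1 atm) at B3LYP-D3(BJ)/def2-SVP in the gas phase moves the barrier, counted from the reactant at its lowest located minimum, by 1.0 kcal/mol, which counts as about the same.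

The standard state is the remaining choice. With harmonic vibrations, its other setting gives a barrier in free energy (harmonic, 1 M) above the reactant at its lowest located minimum at ωB97M-V/def2-TZVP//B3LYP-D3(BJ)/def2-SVP in the gas phase that comes to 44.0 kcal/mol. With the low modes after Grimme, it gives a barrier in free energy (low modes after Grimme, 1 M) above the reactant at its lowest located minimum at ωB97M-V/def2-TZVP//B3LYP-D3(BJ)/def2-SVP in the gas phase that comes to 43.5 kcal/mol.

The step starts from a single molecule. The minimum at the reactant end of the path is a starting point of its own, and from it the calculation has a barrier in electronic energy above the minimum at the reactant end of the path at ωB97M-V/def2-TZVP//B3LYP-D3(BJ)/def2-SVP in the gas phase that comes to 44.5 kcal/mol.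

The step shows a reaction energy of -16.2 kcal/mol in electronic energy between the minima at the two ends of the path at ωB97M-V/def2-TZVP//B3LYP-D3(BJ)/def2-SVP in the gas phase. The step also shows a reaction energy of -17.1 kcal/mol in electronic energy between the minima at the two ends of the path at B3LYP-D3(BJ)/def2-SVP in the gas phase.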